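The trifluoromethyl member is `CC[C:6]#[N+:3][CH2-:8].C/[CH:1]=[CH:9]\C(F)(F)F>>CC[C:6]1=[N:3][CH2:8][C@H:1](C)[C@@H:9]1C(F)(F)F`, and the nitro member is `CC[C:6]#[N+:3][CH2-:8].C/[CH:1]=[CH:9]\[N+](=O)[O-]>>CC[C:6]1=[N:3][CH2:8][C@H:1](C)[C@@H:9]1[N+](=O)[O-]`.

One class holds both reactions shown: taken from left to right as drawn, either one is a 1,3-dipolar cycloaddition of a nitrile ylide to an alkene.

Same in both members: the left-hand side holds two molecules, and one of them is the nitrile ylide `[CH2-:8][N+:3]#[C:6]CC`, with its methylene end C8 on N3 and an ethyl group on C6. The other is an alkene with a methyl group on C1 and the varied group on C9: `C/[CH:1]=[CH:9]\C(F)(F)F` in the trifluoromethyl member, `C/[CH:1]=[CH:9]\[N+](=O)[O-]` in the nitro member. The right-hand side is one molecule, `CC[C:6]1=[N:3][CH2:8][C@H:1](C)[C@@H:9]1C(F)(F)F` for the trifluoromethyl member and `CC[C:6]1=[N:3][CH2:8][C@H:1](C)[C@@H:9]1[N+](=O)[O-]` for the nitro member. Each of these products has a five-membered ring. Its atoms run C6, N3, C8, C1, C9 and back to C6. In both members C6-C9 forms and C8-C1 forms. No pair of atoms bonded on the left-hand side comes apart. C9-C1 drops to a single bond. The triple bond of the ylide stands as a double bond in the ring, and the formal charges on N3 and C8 are gone. The one changed group is trifluoromethyl in one member and nitro in the other. On the left-hand side it sits on the alkene carbon C9, on the right-hand side on the ring carbon C9: on both sides directly on an atom whose bonds change, and next to C1.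

What is compared throughout is the electronic reaction energy at B3LYP-D3(BJ)/def2-SVP; one definition serves both members: right-hand side less left-hand side, taken between the separate, relaxed molecules of the two sides; structures are not part of the comparison: reactants and products are the gas-phase ones in both media; which member has the lower, that is the more negative, reaction energy is said only for differences above 1.0 kcal/mol.

For the reaction energy in the gas phase the calculation returns -74.0 kcal/mol for the trifluoromethyl member and -73.0 kcal/mol for the nitro member: a difference of 1.0 kcal/mol, too close to call.

Taken in a conductor-like polarizable continuum model of acetonitrile, the reaction energy is -73.0 kcal/mol in the trifluoromethyl member's case and -71.9 kcal/mol in the nitro member's: the trifluoromethyl member is lower in reaction energy by 1.1 kcal/mol.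

On paper, the nitro member's reaction forwards and the trifluoromethyl member's backwards add up to an exchange, whose energy is the nitro member's reaction energy less the trifluoromethyl member's.

Between the gas phase and the conductor-like model of acetonitrile the shifts in reaction energy are +1.0 kcal/mol for the trifluoromethyl member, +1.1 kcal/mol for the nitro member: the difference goes from +1.0 kcal/mol to +1.1 kcal/mol, a change of 0.1 kcal/mol.

Within the class (149 counted pairs from 176 reactions), the median sizes are 0.5 kcal/mol for the shift of a reaction energy and 0.4 kcal/mol for the change of a difference; in eight pairs out of ten the change stays at 0.6 kcal/mol or less; 115 pairs can be ranked in the gas phase, and in the conductor-like model of acetonitrile the ranking is unchanged in 111, reversed in none and lost, as too close, in 4; the pairs counted for the class include this pair.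

If a pair is a new one of this class, take the difference as it stands in the gas phase and use that value in the conductor-like model of acetonitrile: eight pairs out of ten stay within 0.6 kcal/mol; the ranking is kept in 111 of 115 ranked pairs; single reaction energies are shifted more, but less than twice as much: 0.5 kcal/mol against 0.4 kcal/mol in the median; agreement between the two settings is counted; the accuracy of the continuum model is a separate matter.

This pair: a change of 0.1 kcal/mol in the difference, within the 0.6 kcal/mol that covers eight pairs in ten; and a ranking is possible in the conductor-like model of acetonitrile (the trifluoromethyl member lower) but not in the gas phase.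

How often such an estimate holds was counted on some computed cases of the class; for further cases it may hold less often.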